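Read from `CC(=O)[N-:9]/[N+:5](C)=[N:7]/C.C=CC[CH:4]=[CH2:8]>>C=CC[C@@H:4]1[N:7](C)[N:5](C)[N:9](C(C)=O)[CH2:8]1`, the bonds to be made are N7-C4 and N9-C8, while N7-N5 drops to a single bond and C4-C8 drops to a single bond. The first partner, `C/[N:7]=[N+:5](\C)[N-:9]C(C)=O`, is an open chain of three nitrogen atoms, N9, N5 and N7. N9, at one end, carries the formal negative charge and an acetyl group, attached through its carbonyl carbon. N5, in the middle, carries the formal positive charge and a methyl group. N7, at the other end, carries a methyl group and is joined to N5 by the double bond. The second partner, `C=CC[CH:4]=[CH2:8]`, is a chain of five carbon atoms with a double bond at each end. Only one of these two double bonds takes part, the one between C4 and C8. C8 is a methylene end with two hydrogens, and C4 bears one hydrogen and an allyl group. That allyl group keeps its own double bond, drawn the same on both sides of the arrow.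

The step drawn here, read from left to right, is a 1,3-dipolar cycloaddition of an azimine to an alkene.

In this step the two end nitrogens of the chain each take up one carbon of the alkene: N7, with its methyl group, goes to C4, the carbon that bears the allyl group, and N9, with its acetyl group, goes to the methylene carbon C8. N7-C4 and N9-C8 form in the same step. The product, `C=CC[C@H:4]1[CH2:8][N:9](C(C)=O)[N:5](C)[N:7]1C`, is a saturated five-membered ring of C4, N7, N5, N9 and C8, with three nitrogen atoms in a row and two carbon atoms. Every nitrogen in it keeps the group it had in the open chain, and the formal charges on N9 and N5 are gone. C4 is drawn as a stereocentre, with the allyl group and one hydrogen on it, and C8 is a ring methylene. The saddle point of this step has the exo shape, and the path was followed from it down to both ends, to the complex of the two partners on one side and to the ring on the other.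

How far a bond has come means the share that it has made of its change in Wiberg bond order between the path's two ends; energies are electronic, at B3LYP-D3(BJ)/def2-SVP, in the gas phase, counted from the complex of the two partners. 11.5 kcal/mol is the barrier, -31.2 kcal/mol the reaction energy. The saddle point in numbers: N7-C4 2.09 Å (bond order 0.39) and N9-C8 2.18 Å (bond order 0.34). There the two forming bonds have come 38% of their way on the mean; in its class, 45 steps computed alike, the median is 39% and eight of ten lie between 35% and 41%: this step lies inside that span. Up to a reaction energy of -26.9 kcal/mol, their median, these steps make up the more downhill half, with saddle points at a median of 38%; the other half at 40%: in this class the bonds have come less far at the saddle points of the more downhill steps; this step is of the more downhill half. Three classes, computed alike and ordered by their median reaction energies, each with that median and, behind it, the median of how far the bonds have come at its saddle points: 222 steps of the kind a diimide reduction of an alkene: -71.4 kcal/mol, 21%; this step's own class, 45 steps: -26.9 kcal/mol, 39%; 152 steps of the kind a [1,5]-sigmatropic shift of a silyl group around a cyclopentadiene ring: +1.4 kcal/mol, 51%. A next step of this step's class has 4 points to allow for around the class's median: eight of ten or more of its steps keep within that; less far the more downhill that next step is.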